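In `[C-:5]#[O+:1].C[NH:6]/[CH:3]=N\O>>C[NH:6][C:5](=[O:1])/[CH:3]=N\O` the bonds to be made are C5-C3 and N6-C5, and the bond to be broken is N6-C3. The class of this step gathers steps that start from two molecules, drawn from a public data set and recomputed at one level, in each of which, as here, a carbon-carbon bond forms, a carbon-nitrogen bond forms, a carbon-nitrogen bond breaks and a carbon-oxygen triple bond becomes a double bond. For the class it counts which bonds change and which of them share an atom, nothing else in the molecules; no member has more than 10 non-hydrogen atoms. One partner, `[C-:5]#[O+:1]`, is carbon monoxide: C5 carries the formal negative charge, O1 carries the formal positive charge, and the triple bond between them is the only bond in the molecule. The other partner, `C[NH:6]/[CH:3]=N\O`, is an open chain of five non-hydrogen atoms. N6 carries a methyl group and one hydrogen and is bonded to C3. C3 carries one hydrogen and a double bond to an unlabelled nitrogen, and that nitrogen bears a hydroxyl group. Both new bonds at C5 go to atoms of this one chain, and N6 and C3 are direct neighbours in the reactant. At the saddle point three of the four labelled atoms, C3, C5 and N6, form a ring, and O1 lies outside it. The product, `C[NH:6][C:5](=[O:1])/[CH:3]=N\O`, is an amide with C5 as its carbonyl carbon, placed between N6 and C3. C5 bears O1 by a double bond, N6 now bears C5 in place of C3, and C3 now bears C5 in place of N6. The product carries no formal charges. Both barriers count from the separated molecules, at B3LYP-D3(BJ)/def2-SVP, with geometries and harmonic frequencies of that level, as ideal gases at 298.15 K and 1 atm each; in this class two molecules meet at the saddle point. A Gibbs free energy of activation adds to the electronic barrier the changes in zero-point energy, thermal enthalpy and, times minus the temperature, entropy. The electronic barrier of this step, 59.6 kcal/mol, becomes 70.5 kcal/mol in free energy: the correction amounts to +10.9 kcal/mol. At the saddle point the two partners travel and tumble as one body; the free motion that is lost shows in the entropy term, +11.7 kcal/mol by itself. Over 66 counted steps of the class: a median correction of +10.5 kcal/mol, +9.5 kcal/mol to +11.4 kcal/mol for four in five; this step's correction lies inside that range. To estimate a further step of this class, add 10.5 kcal/mol to its electronic barrier and expect to be within 1.0 kcal/mol, as for at least four in five counted steps. 59.6 kcal/mol plus 10.5 kcal/mol makes 70.1 kcal/mol; computed: 70.5 kcal/mol; the gap, 0.4 kcal/mol, lies inside the margin. With the geometries unchanged, a better level, ωB97M-V/def2-TZVP, gives this step an electronic barrier of 69.5 kcal/mol.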